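`c1coc(/[N:9]=[CH:4]/[CH:2]=[N+:3]=[N-:5])c1`

Bonds to sort out: N9-N5 has to be made, while N9-C4, C4-C2 and C2-N3 have to change order, in `c1coc(/[N:9]=[CH:4]/[CH:2]=[N+:3]=[N-:5])c1>>c1coc(-[n:9]2[n:5][n:3][cH:2][cH:4]2)c1`. As drawn, from left to right, this step is a ring closure of an alpha-diazoimine to a 1,2,3-triazole.

Nothing breaks outright, and no atom joins or leaves, so reactant and product are isomers. The reactant is an open chain hung on a furan ring. The furan carbon next to the ring oxygen carries N9, and this is the one link between ring and chain. N9 is the imine nitrogen: it is bonded to that furan carbon and doubly bonded to C4. C4 bears one hydrogen and is joined by a single bond to C2, which also bears one hydrogen. C2 is the carbon of the diazo group and is doubly bonded to N3, which carries the formal positive charge. N3 is doubly bonded to N5, the end of the chain, which carries the formal negative charge and has no other partner. So the chain reads N9, C4, C2, N3, N5, with its two ends unbonded as drawn.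

Closing N9-N5 joins those two ends, and the new bond links two nitrogens. N9-C4 and C2-N3 each drop to a single bond and C4-C2 rises to a double bond. The product holds a new five-membered ring of three nitrogens and two carbons, drawn with no formal charges. N9 now bears the furan ring as its substituent, C2 and C4 each keep their hydrogen, and N3 and N5 bear no substituent.

On geometries from B3LYP-D3(BJ)/def2-SVP throughout: electronic energies in the gas phase, with barriers from the minimum at the reactant end of the path. This step's barrier is 9.4 kcal/mol at B3LYP-D3(BJ)/def2-SVP and 10.7 kcal/mol at ωB97M-V/def2-TZVP: it moves by +1.3 kcal/mol. That move has a median of +2.3 kcal/mol in its class (31 steps computed alike) and runs from +2.1 kcal/mol to +2.3 kcal/mol in eight of ten: this step lies under the lower end of that span. A next step of this class computed alike: its barrier at B3LYP-D3(BJ)/def2-SVP plus the class's median, give or take 0.2 kcal/mol, is what to expect at ωB97M-V/def2-TZVP: it held in eight of ten or more of these steps. On this step itself 9.4 kcal/mol with the median added gives 11.7 kcal/mol, 1.0 kcal/mol from the 10.7 kcal/mol at ωB97M-V/def2-TZVP: outside that allowance; without the median added the miss is 1.3 kcal/mol; this step is one of the 31 steps counted.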